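`CC(C)(C)C=[C:3]=[O:8].CO[CH:9]=[C:7]=O`

Two cumulated molecules meet here. In one, a tert-butyl group sits on the carbon next to C3, and C3 carries O8 through a double bond. In the other, a methoxy group sits on C9, and C9 is doubly bonded to C7, which also carries a terminal oxygen. The reaction as drawn is `CC(C)(C)C=[C:3]=[O:8].CO[CH:9]=[C:7]=O>>CO[C@@H:9]1/[C:3](=C/C(C)(C)C)[O:8][C:7]1=O`. The step drawn here, read from left to right, is a [2+2] cycloaddition of two ketenes to a 4-alkylidene beta-lactone (the diketene type). C9-C3 forms and C7-O8 forms, while C9-C7 drops to a single bond and C3-O8 drops to a single bond. The product carries a four-membered ring with an exocyclic alkene.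

The forecaster reasoned that the methoxy group should raise the electron density at C9, which is probably mistaken: methoxy draws density from its own carbon, and it is the ketene oxygen that makes C9 nucleophilic. It reasoned that C9 would reach for the electrophilic central carbon C3, and that O8 would then swing in to C7 in the same event. The forecaster thought the tert-butyl group would leave the reacting centres unblocked. The forecaster expected a barrier below that of two unsubstituted ketenes. For the overall energy, the forecaster argued that two cumulated systems would be traded for two new single bonds, an ester carbonyl and an enol ester alkene. The forecaster expected a downhill reaction, but the four-membered ring should exact a penalty. The forecaster reasoned that the methoxy group would reduce the energy released by stabilising the starting ketene, a mistaken premise, since alkoxy groups destabilise ketenes.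

What follows is electronic energy at ωB97M-V/def2-TZVP on geometries from B3LYP-D3(BJ)/def2-SVP in the gas phase wherever nothing else is named, with each barrier counted from the separated molecules. For the saddle point the calculation gives a barrier of 15.2 kcal/mol in electronic energy above the separated molecules at ωB97M-V/def2-TZVP//B3LYP-D3(BJ)/def2-SVP in the gas phase. The blind forecast of 23.0 kcal/mol for the barrier in electronic energy above the separated molecules at ωB97M-V/def2-TZVP//B3LYP-D3(BJ)/def2-SVP in the gas phase came out 7.8 kcal/mol too high.

Zero-point energy enters next, with a barrier of 16.5 kcal/mol in electronic energy with zero-point energy above the separated molecules at ωB97M-V/def2-TZVP//B3LYP-D3(BJ)/def2-SVP in the gas phase. Enthalpy comes after it, with a barrier of 16.0 kcal/mol in enthalpy above the separated molecules at ωB97M-V/def2-TZVP//B3LYP-D3(BJ)/def2-SVP in the gas phase. The harmonic treatment of free energy brings a barrier of 28.8 kcal/mol in free energy (harmonic, 1 atm) above the separated molecules at ωB97M-V/def2-TZVP//B3LYP-D3(BJ)/def2-SVP in the gas phase. Treating the low modes after Grimme yields a barrier of 29.6 kcal/mol in free energy (low modes after Grimme, 1 atm) above the separated molecules at ωB97M-V/def2-TZVP//B3LYP-D3(BJ)/def2-SVP in the gas phase. The standard state of a free energy for dissolved molecules is the fixed reference concentration at which each species is counted. With that reference, the harmonic treatment brings a barrier of 26.9 kcal/mol in free energy (harmonic, 1 M) above the separated molecules at ωB97M-V/def2-TZVP//B3LYP-D3(BJ)/def2-SVP in the gas phase. The Grimme treatment then stands at a barrier of 27.7 kcal/mol in free energy (low modes after Grimme, 1 M) above the separated molecules at ωB97M-V/def2-TZVP//B3LYP-D3(BJ)/def2-SVP in the gas phase.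

The count can also begin elsewhere. From there the saddle point stands at a barrier of 18.0 kcal/mol in electronic energy above the complex of the two partners at ωB97M-V/def2-TZVP//B3LYP-D3(BJ)/def2-SVP in the gas phase. The Grimme treatment on this zero brings a barrier of 20.1 kcal/mol in free energy (low modes after Grimme, 1 atm) above the complex of the two partners at ωB97M-V/def2-TZVP//B3LYP-D3(BJ)/def2-SVP in the gas phase. A separate comparison sets the two zeros side by side. Counted from the complex of the two partners the barrier in electronic energy at B3LYP-D3(BJ)/def2-SVP in the gas phase is 4.8 kcal/mol higher than counted from the separated molecules. Keep basis-set superposition in mind: with a double-zeta basis, partners that sit close use each other's basis functions, so the complex and the saddle point both come out a few kcal/mol too low relative to the separated molecules.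

The last question is where the step leads. The step ends on a reaction energy of -37.8 kcal/mol in electronic energy between the separate, relaxed molecules of the two sides at ωB97M-V/def2-TZVP//B3LYP-D3(BJ)/def2-SVP in the gas phase. The blind forecast of -22.0 kcal/mol for the reaction energy in electronic energy between the separate, relaxed molecules of the two sides at ωB97M-V/def2-TZVP//B3LYP-D3(BJ)/def2-SVP in the gas phase came out 15.8 kcal/mol too high. The path itself shows a reaction energy of -35.0 kcal/mol in electronic energy between the minima at the two ends of the path at ωB97M-V/def2-TZVP//B3LYP-D3(BJ)/def2-SVP in the gas phase. A second figure is a reaction energy of -32.7 kcal/mol in electronic energy between the minima at the two ends of the path at B3LYP-D3(BJ)/def2-SVP in the gas phase.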